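`C[N:4](N)/[C:5](N)=[CH:1]\[C:7](=O)O`

The ring of atoms in which the bonds change has four members at the saddle point, N4, C5, C1 and C7, and the reaction as drawn is `C[N:4](N)/[C:5](N)=[CH:1]\[C:7](=O)O>>C[N:4](N)[C:7](=O)O.N[C:5]#[CH:1]`. The bonds that change in this step: a carbon-nitrogen bond forms, a carbon-carbon bond breaks, a carbon-nitrogen bond breaks and a carbon-carbon double bond becomes a triple bond; the members of its class, steps that start from one molecule, drawn from a public data set and recomputed here, share this pattern. Membership goes by the changing bonds and by which of them share an atom, not by what else the molecule bears; the largest member has 10 non-hydrogen atoms.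

The starting material, `C[N:4](N)/[C:5](N)=[CH:1]\[C:7](=O)O`, is one open-chain molecule built on the double bond C5-C1. C5 carries an amino group and N4. N4 is a hydrazine-type nitrogen: beside C5 it bears a methyl group and an amino group of its own. C1 carries one hydrogen and C7, the carbon of a carboxylic acid group, with its carbonyl oxygen and its hydroxyl. As drawn, N4 and C7 stand on the same side of the double bond. Read as a drawing, this is a fragmentation: one chain comes apart into two molecules. N4-C7 forms, a new bond between the hydrazine nitrogen and the acid carbon. C7-C1 breaks, and N4-C5 breaks. C5-C1 rises to a triple bond. In `C[N:4](N)[C:7](=O)O`, a carbamic acid, N4 now bears C7 where it bore C5. In `[CH:1]#[C:5]N`, an ynamine, the new triple bond joins C5, with its amino group, to C1, with its hydrogen.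

Both barriers count from the minimum at the reactant end of the path, at B3LYP-D3(BJ)/def2-SVP, with geometries and harmonic frequencies of that level, as an ideal gas at 298.15 K and 1 atm; in this class one molecule passes through the saddle point. The Gibbs free energy of activation is the electronic barrier plus the changes in zero-point energy and thermal enthalpy, plus the entropy term, which is minus the temperature times the change in entropy. This step's barrier goes from 87.0 kcal/mol in electronic energy to 83.2 kcal/mol in free energy: by -3.8 kcal/mol. One molecule keeps its translation and nearly all its rotation: the entropy term alone comes to -0.1 kcal/mol. 50 of this class's steps give a median correction of -2.6 kcal/mol; their middle four fifths span -4.0 kcal/mol to -1.3 kcal/mol; the step told here lies inside that range. With only the electronic barrier of a further step in hand: take off 2.6 kcal/mol, keep 1.4 kcal/mol as margin; at least four of five counted steps lay inside. 87.0 kcal/mol less 2.6 kcal/mol leaves 84.4 kcal/mol; computed: 83.2 kcal/mol; the gap, 1.2 kcal/mol, lies inside the margin.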